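Question: for the rearrangement `[H]/N=[CH:5]\[O:7][CH:1]1C[CH2:8]1>>[H]/N=[CH:5]\[CH2:8]C[CH:1]=[O:7]`, what would somebody who sees only the structures say about the barrier and the transition state, and what does the calculation give?

The forecaster could see the two drawn structures, the list of bonds that change, and the level and medium of the calculation. It could see no energy, no length and no bond order. The reactant `[H]/N=[CH:5]\[O:7][CH:1]1C[CH2:8]1` carries a three-membered carbon ring on O7, and O7 is also bonded to the imine carbon C5. In the product `[H]/N=[CH:5]\[CH2:8]C[CH:1]=[O:7]` the ring is open. C8-C5 forms, C1-C8 breaks, C5-O7 breaks, and C1-O7 rises to a double bond. The four reacting atoms C5, O7, C1 and C8 form a ring of four at the transition state.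

The forecaster reasoned that the opening of the small ring and the making of a carbonyl group would place the product well below the reactant. It reasoned that the imine carbon would have to bridge two atoms over a small angle, so that orbital overlap should be poor. The forecaster thought that some radical or charge-separated character at the ring carbons might soften the cost, but it expected the barrier to stay in the range of ring-opening rearrangements of a homolytic kind. From the expected release of energy the forecaster inferred that the transition state should be early. It pictured the carbon-oxygen bond to the imine carbon as stretched but not broken, and it expected the new carbon-carbon contact to be still long.

Now the geometry of the calculation. The saddle point shows C8-C5 at 2.19 Å and C1-C8 at 1.80 Å and C5-O7 at 1.91 Å at the transition state. For what follows on the bonds, by bond order is meant the Wiberg bond order in the IAO basis, by charge the IAO charge, at B3LYP-D3(BJ)/def2-SVP on the data set's geometries. The two breaking bonds are set side by side: the bond order of C5-O7 at the transition state, 0.33, is smaller than that of C1-C8, 0.49. The forming bond has a bond order of 0.31 for C8-C5 at the transition state, and the bond to oxygen that becomes the carbonyl has a bond order of 1.23 for C1-O7. On how far each has changed: C5-O7 stands at 69% of its change in bond order, and C8-C5 stands at 31% of its change in bond order. For the ring bond, C1-C8 stands at 51% of its change in bond order. Over all three, on average the three forming and breaking bonds stand at 50% of their change in bond order. The calculation also gives a synchronicity of 0.81 at the transition state. The charges at the four reacting atoms are -0.34 e on C8 at the transition state, 0.21 e on C1 and -0.54 e on O7, with 0.21 e on C5.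

Next the energies. As a convention, what follows is electronic energy at B3LYP-D3/TZVP in the gas phase wherever nothing else is named, with each barrier counted from the reactant as the data set optimised it on its own. The RGD1 data set gives the energies, at B3LYP-D3/TZVP; ours, on the set's geometries, are the bond orders and charges, at B3LYP-D3(BJ)/def2-SVP; the set assigned the saddle point to this reaction with a trained classifier, and it reports no path followed from it at a DFT level. For the forward direction the calculation gives a barrier in electronic energy at B3LYP-D3/TZVP in the gas phase (above the reactant as the data set optimised it on its own) that comes to 73.1 kcal/mol. Between the two sides it gives a -17.2 kcal/mol reaction energy in electronic energy at B3LYP-D3/TZVP in the gas phase (between the molecules of the two sides, each as the data set optimised it on its own). For the way back it gives a reverse barrier in electronic energy at B3LYP-D3/TZVP in the gas phase (above the product as the data set optimised it on its own) that comes to 90.3 kcal/mol.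

The verdicts, item by item. On the forming bond: the blind forecast of 2.25 Å for C8-C5 at the transition state came out 0.06 Å too long, which counts as a hit. On the breaking bond to oxygen: the forecast of 1.95 Å for C5-O7 came out 0.04 Å too long, which counts as a hit. On the position of the saddle point: the blind forecast that the transition state would be early does not hold: this is a central transition state. On the height: the blind forecast of 38.0 kcal/mol for the barrier in electronic energy at B3LYP-D3/TZVP in the gas phase (above the reactant as the data set optimised it on its own) came out 35.1 kcal/mol too low.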